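`CC[S@:4](=O)[O:5][CH2:6][CH:9]=[C:2](C)C`

C2-S4 has to form, and C6-O5 has to break, in this reaction: `CC[S@:4](=O)[O:5][CH2:6][CH:9]=[C:2](C)C>>CC[S@:4](=O)(=[O:5])[C:2](C)(C)[CH:9]=[CH2:6]`. As drawn, from left to right, this step is a [2,3] rearrangement of an allyl sulfinate to an allyl sulfone.

On the left stands the allyl sulfinate `CC[S@:4](=O)[O:5][CH2:6][CH:9]=[C:2](C)C`. Its S4 carries an ethyl group, one oxygen drawn double, and O5, an oxygen drawn with single bonds. O5 is bonded to C6, a methylene carbon, and C6 is joined to C9, a carbon with one hydrogen. C9 is double-bonded to C2, and C2 bears two methyl groups. On the right stands the allyl sulfone `[CH2:6]=[CH:9][C:2](C)(C)[S:4](=O)(=[O:5])CC`. Its S4 carries the ethyl group, two oxygens drawn double, and C2. O5 is one of those two oxygens: O5-S4 rises to a double bond. C2-C9 drops to a single bond, and C2 is bonded to S4, C9 and the two methyl carbons. C9-C6 rises to a double bond, which leaves C6 as a methylene end. At the transition state, the atoms S4, O5, C6, C9 and C2 form a ring of five atoms.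

Electronic energies in the gas phase are used throughout; reaction energies are differences between the reactant and the product, each at its lowest located minimum; both levels are run on one set of geometries, from B3LYP-D3(BJ)/def2-SVP. This step's reaction energy is 3.3 kcal/mol at B3LYP-D3(BJ)/def2-SVP and -10.6 kcal/mol at ωB97M-V/def2-TZVP, a shift of -13.9 kcal/mol; the two levels give the reaction energy opposite signs. Over 97 counted steps of this class, the same change of level shifts the reaction energy by -14.6 kcal/mol in the median, by -15.5 kcal/mol to -13.5 kcal/mol in eight of ten; this step, one of those counted, lies inside that span. As to a further step of the class, the reaction energy at ωB97M-V/def2-TZVP is estimated as the one at B3LYP-D3(BJ)/def2-SVP less 14.6 kcal/mol, give or take 1.1 kcal/mol, that span's farthest reach from its median; that margin is on the change of level alone. Applied to this step, the rule turns 3.3 kcal/mol into -11.3 kcal/mol (less 14.6 kcal/mol), against -10.6 kcal/mol at ωB97M-V/def2-TZVP, a gap of 0.7 kcal/mol, inside the margin.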